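Nothing here is taken on trust, so start with the drawing itself: `N#CC[N:2]=[N+:9]=[N-:6].Fc1cccc(C[C:7]#[CH:3])c1>>N#CC[n:2]1[n:9][n:6][cH:3][c:7]1Cc1cccc(F)c1`. On the azide, N2 carries a methylene group, and that methylene carries a cyano group. N9, in the middle of the chain, bears the formal positive charge. N6, at the far end, bears the formal negative charge and has no substituent at all. On the alkyne, C7 carries a methylene group joined to a benzene ring with one fluorine on it, while C3 at the other end carries a hydrogen. The drawn product shows two bonds that must form, N2-C7 and N6-C3. The product holds a five-membered ring of N2, N9, N6, C3 and C7, in which N2 and C7 are neighbours, so the two substituted atoms end up side by side. C7-C3, drawn triple in the alkyne, is a ring bond in the product.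

The step drawn here, read from left to right, is a 1,3-dipolar cycloaddition of an azide to an alkyne.

Figures need stated terms. For what comes, unless something else is named, an energy here is an electronic energy at B3LYP-D3(BJ)/def2-SVP in the gas phase and a barrier is counted from the complex of the two partners. Bonds get the same care: the bond orders are of Wiberg's kind, in the IAO basis.

Take the pair N2 and C7 and the pair N6 and C3: how far apart do they stand, what order has each contact reached, and at what energy? 26% into the stretch of the path in which the bonds change, the electronic energy at B3LYP-D3(BJ)/def2-SVP in the gas phase stands at 18.8 kcal/mol above the complex of the two partners; N2-C7 is 2.29 Å long (bond order 0.20), N6-C3 is 2.16 Å long (0.28).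

Where on the stretch, then, does the transition state lie? 29% of the stretch of the path in which the bonds change lies before the transition state. Judged by the two forming bonds N2-C7 and N6-C3, is the transition state early or late? Early or late is judged here by the bond orders: on average the two forming bonds have come 22% of their way at the transition state (early under 40%, late over 60%), which makes it early; the place on the way, in per cent of the stretch, is a second measure. The path has a single stage.

How high is the saddle point, and does a second level of theory give the same height? The calculation gives a barrier of 18.9 kcal/mol at B3LYP-D3(BJ)/def2-SVP in the gas phase, in electronic energy, above the complex of the two partners. Beside it stands a barrier of 23.9 kcal/mol at ωB97M-V/def2-TZVP//B3LYP-D3(BJ)/def2-SVP in the gas phase, in electronic energy, above the complex of the two partners.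

Now press the point on N2-C7 and N6-C3 once more. Are they bonds in their own right by now, judged by length and order, and how much energy has the system given up? 99% into the stretch of the path in which the bonds change, the electronic energy at B3LYP-D3(BJ)/def2-SVP in the gas phase stands at 57.1 kcal/mol below the complex of the two partners; N2-C7 is 1.47 Å long (bond order 1.15), N6-C3 is 1.38 Å long (1.29).

From the point at 99% of that stretch the energy has 11.5 kcal/mol yet to fall to the minimum at the product end of the path. The step comes to a -68.6 kcal/mol reaction energy at B3LYP-D3(BJ)/def2-SVP in the gas phase, in electronic energy, between the minima at the two ends of the path.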